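Student: What goes on in this step, `C(=O)(c1nc([nH]c(=O)[c:5]1[O-:9])Cc1ccccc1C(F)(F)F)NCc1ccccc1.c1(F)ccc(cc1)[CH2:6][Br:2]>>c1cccc(C(F)(F)F)c1Cc1nc([c:5](c([nH]1)=O)[O:9][CH2:6]c1ccc(F)cc1)C(=O)NCc1ccccc1.[Br-:2]`, and how high is its barrier?

Tutor: Let me sharpen that into one question: at the saddle point, how is C6 shared between O9 and Br2? We begin with the drawing. What happens here is a substitution of halide by an aryloxide.

The substrate is an anion, with the minus sign on O9, and O9 sits on C5, a carbon of a six-membered ring holding two nitrogens. Beside C5 stand the ring carbonyl carbon and the ring carbon that carries the amide group with its benzyl substituent. Further round the ring, the carbon between the two nitrogens bears a benzyl group with a trifluoromethyl group ortho on its benzene ring. The fluorobenzyl bromide offers C6, a methylene carbon bonded to Br2 and to a benzene ring with fluorine para to that carbon. As drawn, O9-C6 forms and C6-Br2 breaks. In the product, O9 is bonded to both C5 and C6, and Br2 is a bromide ion.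

So the questions are these. How long are the two bonds at the saddle point? Do the three atoms stand in a line there? Which partner gives electrons? And how high is the climb?

Two lengths frame the answer: C6-Br2 at 1.98 Å in the path's first minimum and O9-C6 at 1.45 Å at the product end. Between them stands the transition state, with lengths of 1.95 Å for O9-C6 and 2.60 Å for C6-Br2 at the saddle point. The atoms O9, C6 and Br2 make an angle O9-C6-Br2 of 166° in the transition structure.

How far has each bond changed in that structure? Note that GFN2-xTB provided the Wiberg bond orders and the charges. The saddle point carries an O9-C6 bond order of 0.36 in the transition structure and a C6-Br2 bond order of 0.39. For the bond that O9 holds to the ring, the calculation gives a C5-O9 bond order of 1.38.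

Now, which partner gives electrons? The substrate has given up charge at the saddle point, and the fluorobenzyl bromide has taken up charge at the transition state.

That leaves the height of the step. OrbMol v2 (a neural network potential) supplied the energies and coordinates. For the energy, barriers count from the complex of both partners, in gas-phase electronic energy, where nothing else is named. The step has a barrier of 16.1 kcal/mol. The path was traced from one initial conformer. The potential was built to copy ωB97M-V in def2-TZVPD.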